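`CC[N+:8](=[CH2:7])[O-:9].O=C1OC[CH:4]=[CH:1]1`

Start with what the drawings show. The nitrone has a bare methylene end at C7, its oxygen O9, and N8 between them, and N8 is where the two members differ: one bears an ethyl group, the other a (methoxycarbonyl)methyl group, whose ester stands one carbon away from nitrogen. In the partner `O=C1[CH:1]=[CH:4]CO1`, C1 sits next to the lactone carbonyl carbon, and C4 sits next to the ring methylene that leads to the ring oxygen. C7-C1 forms, O9-C4 forms, and C7-N8 and C1-C4 each drop to a single bond. A new ring of five atoms closes on the lactone. Each member is taken along its exo path. The varied group stands on no atom that gains a new bond, but directly on N8, next to both atoms that do.

What could such a remote change do? The forecaster reasoned that the lactone carbonyl would make the alkene electron-poor and that the nitrone would act as the electron-rich partner. A richer nitrone should then meet a lower barrier. An ethyl group should mildly enrich the nitrone. The ester should withdraw electron density through the methylene and should thereby raise the barrier. The forecaster judged that the intervening saturated carbon would weaken this effect. It expected the ethyl member to have the lower barrier, and it guessed a figure for the gap.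

For the barriers, the level is ωB97M-V/def2-TZVP//B3LYP-D3(BJ)/def2-SVP in the gas phase and the energies are given in electronic energy, unless something else is named; a barrier is counted from the separated molecules. The blind forecast that the ethyl member would have the lower barrier does not hold: the barrier in electronic energy above the separated molecules at ωB97M-V/def2-TZVP//B3LYP-D3(BJ)/def2-SVP in the gas phase for the ethyl member, 7.6 kcal/mol, is higher than that for the (methoxycarbonyl)methyl member, 6.3 kcal/mol. On the size of the difference, the blind forecast of 1.5 kcal/mol for the gap by which the ethyl member would lie below the other, both barriers taken in electronic energy above the separated molecules at ωB97M-V/def2-TZVP//B3LYP-D3(BJ)/def2-SVP in the gas phase, came out 2.8 kcal/mol too large. Read from one member to the other, the barrier in electronic energy above the separated molecules at ωB97M-V/def2-TZVP//B3LYP-D3(BJ)/def2-SVP in the gas phase of the (methoxycarbonyl)methyl member lies 1.3 kcal/mol below that of the ethyl member.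

What has to be known next is what each transition state looks like. The group sits on N8, and the neighbours of N8 are C7 and O9. The bonds to ask about are therefore C7-C1 and O9-C4. How far has each of them come? Bond orders are Wiberg bond orders in the IAO basis, at B3LYP-D3(BJ)/def2-SVP. At the transition state of the ethyl member, O9-C4 and C7-C1 are about equally far along, and at the transition state of the (methoxycarbonyl)methyl member, O9-C4 and C7-C1 are about equally far along.

Is any difference left in the shares of bond-order change or in how evenly the bonds change? Across the pair, the two members are about the same in the mean share of their change in bond order that the two forming bonds have made, the share of its change in bond order that C7-C1 has made, the share of its change in bond order that O9-C4 has made and the synchronicity, all at the transition state.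

That leaves the far end of the step: where does each product come to rest? The reaction energy in electronic energy between the separate, relaxed molecules of the two sides at ωB97M-V/def2-TZVP//B3LYP-D3(BJ)/def2-SVP in the gas phase for the ethyl member, -34.7 kcal/mol, is higher than that for the (methoxycarbonyl)methyl member, -36.2 kcal/mol.

A sceptic still asks how far the effect hangs on the method, and for the method that supplied the geometries, the barrier in electronic energy above the separated molecules at B3LYP-D3(BJ)/def2-SVP in the gas phase for the (methoxycarbonyl)methyl member, 0.7 kcal/mol, is lower than that for the ethyl member, 3.3 kcal/mol.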